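The forecaster could see the structures of the two molecules and the bonds that change; it could see no number of the calculation. The reaction as drawn is `COC(=O)[N:8]=[N+:2]=[N-:3].CC(=O)N(C)[CH:1]=[CH2:6]>>COC(=O)[N:8]1[N:2]=[N:3][C@H:1](N(C)C(C)=O)[CH2:6]1`.

As drawn, from left to right, this step is a 1,3-dipolar cycloaddition of an azide to an alkene. Partner A is `COC(=O)[N:8]=[N+:2]=[N-:3]`, which bears N2, N3 and N8, and partner B is `[CH2:6]=[CH:1]N(C)C(C)=O`, which bears C1 and C6.

What must change? N8 carries the ester group, C1 carries the amide nitrogen, and C6 is the methylene end of the vinyl group. Two bonds form, N8-C6 and N3-C1, and a ring of five atoms closes in the product. C6-C1 drops to a single bond, and so does N8-N2.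

What would one forecast from these structures? The forecaster reasoned that the ester group should draw density out of the azide. It expected the amide nitrogen to donate into the vinyl group, which should make C6 nucleophilic. The forecaster argued that C6 should pair with N8, which it mistook for the most electrophilic site of the azide; the electrophilic end of an azide is the terminal nitrogen, here N3.

How high should the barrier be? The forecaster judged that the well-matched partners should help, and it reasoned that the entropy of bringing two molecules together should count against them. From these two considerations the forecaster guessed a figure for the free-energy barrier.

And the shape of the transition state? Having taken N8 for the electrophilic end, the forecaster expected N8-C6 to be the shorter and more advanced bond, as the supposed charge-transfer pairing. N3-C1 should lag, because C1 carries the donor nitrogen and should bear partial positive character. The forecaster pictured a central transition state midway between reactants and product.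

Now the calculation, and first the cost of the climb. The setting, unless another is named: free energy (low modes after Grimme, 1 M), ωB97M-V/def2-TZVP//B3LYP-D3(BJ)/def2-SVP, the gas phase, with a barrier measured from the separated molecules. Reaching the saddle point means bending both molecules, and the partners then interact in that bent shape. The 24.8 kcal/mol of electronic energy to distort partner A, the 12.9 kcal/mol of electronic energy to distort partner B and the electronic interaction energy of -19.7 kcal/mol between them add up to the barrier of 18.0 kcal/mol in electronic energy above the separated molecules at B3LYP-D3(BJ)/def2-SVP in the gas phase. In free energy the calculation arrives at a barrier of 37.5 kcal/mol above the separated molecules, in free energy (low modes after Grimme, 1 M) at ωB97M-V/def2-TZVP//B3LYP-D3(BJ)/def2-SVP in the gas phase. The blind forecast of 24.0 kcal/mol for the barrier in free energy (low modes after Grimme, 1 M) above the separated molecules at ωB97M-V/def2-TZVP//B3LYP-D3(BJ)/def2-SVP in the gas phase came out 13.5 kcal/mol too low.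

What lies at the far end of the step? The calculation has a reaction energy that comes to -12.1 kcal/mol between the separate, relaxed molecules of the two sides, in free energy (low modes after Grimme, 1 M) at ωB97M-V/def2-TZVP//B3LYP-D3(BJ)/def2-SVP in the gas phase.

What does the path look like? The path runs in one stage.

Where do the new bonds stand at the saddle point? The optimised structure has N8-C6 at 2.07 Å at the transition state. The forecast of 2.02 Å for N8-C6 came out 0.05 Å too short, which counts as a hit.

At the other new bond the same structure has N3-C1 at 2.22 Å. The forecast of 2.40 Å for N3-C1 came out 0.18 Å too long.

Which pair of frontier orbitals sits closer, and where does charge go? By bond order is meant the Wiberg bond order in the IAO basis, by charge the IAO charge, at B3LYP-D3(BJ)/def2-SVP. The gap from the HOMO of partner B to the LUMO of partner A at B3LYP-D3(BJ)/def2-SVP, 4.6 eV, is smaller than the gap from the HOMO of partner A to the LUMO of partner B at B3LYP-D3(BJ)/def2-SVP, 8.0 eV. At the saddle point, partner A has taken up 0.11 e of charge at the transition state, and partner B has given up 0.11 e of charge at the transition state.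

How far have the bonds come? The saddle point carries an N8-C6 bond order of 0.37 at the transition state and an N3-C1 bond order of 0.32. The bonds of the two partners stand at an N8-N2 bond order of 1.34, a C6-C1 bond order of 1.49 and an N2-N3 bond order of 2.15. For the pair of new bonds the calculation has a synchronicity of 0.94 at the transition state, and N8-C6 and N3-C1 are about equally far along at the transition state. N8-C6 has covered 38% of the way to its product bond order at the transition state, and N3-C1 has covered 34% of the way to its product bond order. On average the two forming bonds stand at 36% of their change in bond order. The blind forecast that the transition state would be central does not hold: this is an early transition state.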